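`C[C@:7]1(c2ccccn2)[CH2:9][O:4][C:8]1=O`

A methyl group and a pyridine ring, bonded through the ring carbon next to its nitrogen, sit on C7 in the reaction `C[C@:7]1(c2ccccn2)[CH2:9][O:4][C:8]1=O>>C[C:7](c1ccccn1)=[C:8]=O.[CH2:9]=[O:4]`. As drawn, from left to right, this step is a [2+2] cycloreversion of a beta-lactone to a ketene and a carbonyl compound. The reactant is a four-membered lactone whose ring runs from C7 through C8, O4 and C9 back to C7. C7 is a quaternary stereocentre: its four neighbours are the methyl carbon, the attached carbon of the pyridine ring, the methylene carbon C9 and the carbonyl carbon C8. C8 bears the exocyclic carbonyl oxygen and is joined to the ring oxygen O4, so C8 and O4 make up the ester link of the lactone. C9 is an unsubstituted methylene group between C7 and O4 and carries two hydrogens. The nitrogen of the pyridine ring stands two bonds from C7 and has no bond on the list of changes.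

Two ring bonds break, C7-C9 and O4-C8, and these two share no atom. The other two ring bonds stay in place: C7-C8 rises to a double bond, and C9-O4 rises to a double bond. No bond forms between atoms that are unbonded in the reactant. The ring is thereby cut into two pairs of ring atoms, C7 with C8 and C9 with O4, and one reactant molecule gives two product molecules. One product, `C[C:7](=[C:8]=O)c1ccccn1`, is a ketene: C7 bears the methyl group and the pyridine ring and is doubly bonded to C8, which keeps its oxygen by a double bond of its own. C7 now has three neighbours and is no stereocentre. The other product, `[CH2:9]=[O:4]`, is formaldehyde, in which C9 bears two hydrogens and a double bond to O4.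

Both barriers count from the reactant at its lowest located minimum, at B3LYP-D3(BJ)/def2-SVP, with geometries and harmonic frequencies of that level, as an ideal gas at 298.15 K and 1 atm; in this class one molecule passes through the saddle point. The Gibbs free energy of activation is the electronic barrier plus the changes in zero-point energy and thermal enthalpy, plus the entropy term, which is minus the temperature times the change in entropy. 57.2 kcal/mol in electronic energy, 53.1 kcal/mol in free energy: a correction of -4.1 kcal/mol. By itself the entropy term is -0.9 kcal/mol: on one molecule's way to the saddle point, translation and nearly all rotation stay as they were. Over 166 counted reactions of the class: a median of -3.4 kcal/mol, -4.2 kcal/mol to -2.7 kcal/mol for four in five; here it lies inside that range. A margin of 0.8 kcal/mol around the electronic barrier less 3.4 kcal/mol took in at least four in five of these reactions: keep it for a further reaction. Here: 53.8 kcal/mol with the median correction, 53.1 kcal/mol by the calculation: 0.7 kcal/mol apart, inside the margin.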